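Start at the reactant end of the path, with every bond still as drawn on the left. One partner is `[O-:1][N+:6]#[C:9]C(F)(F)F`. Its carbon, C9, carries a trifluoromethyl group and is triple-bonded to N6, and N6 in turn holds O1. In this drawing N6 has the formal plus charge and O1 the formal minus. The other partner is `FC(F)(F)[C:2]1=[CH:5]CCCC1`, a six-membered ring with one double bond, C2-C5. C2 carries the second trifluoromethyl group, and C5 carries a hydrogen.

Here is the whole reaction with its labels: `FC(F)(F)[C:9]#[N+:6][O-:1].FC(F)(F)[C:2]1=[CH:5]CCCC1>>FC(F)(F)[C:9]1=[N:6][O:1][C@@H:5]2CCCC[C@:2]12C(F)(F)F`

The step drawn here, read from left to right, is a 1,3-dipolar cycloaddition of a nitrile oxide to an alkene.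

Now read the drawing from left to right. Two bonds form. C9-C2 joins the carbon of the first partner to the ring carbon that holds the trifluoromethyl group. O1-C5 joins the oxygen to the ring carbon that holds the hydrogen. C2-C5 drops to a single bond. C9-N6 is triple on the left and double on the right. The product carries a new five-membered ring, fused to the old six-membered one. C2 ends up with four carbon neighbours, and the product drawing gives C2 and C5 as stereocentres.

All of that comes from the structures alone. The drawing cannot tell how high the barrier stands or where on the path it lies, and for those we need the calculation.

For the numbers that follow, unless something else is named, barriers are counted from the complex of the two partners and given in electronic energy, in the gas phase, at B3LYP-D3(BJ)/def2-SVP. The bond orders are of Wiberg's kind, in the IAO basis.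

The atoms to watch are C9 and C2 on one side and O1 and C5 on the other. In the calculation, at 25% of the stretch of the path in which the bonds change, the electronic energy at B3LYP-D3(BJ)/def2-SVP in the gas phase is 16.5 kcal/mol above the complex of the two partners, with C9-C2 at 2.35 Å (bond order 0.20), O1-C5 at 2.35 Å (0.16).

Where does the transition state lie? The transition state is reached at 34% of the stretch of the path in which the bonds change.

How high is it? The calculation gives a 17.1 kcal/mol barrier at B3LYP-D3(BJ)/def2-SVP in the gas phase, in electronic energy, above the complex of the two partners. Right beside it stands a 19.9 kcal/mol barrier at ωB97M-V/def2-TZVP//B3LYP-D3(BJ)/def2-SVP in the gas phase, in electronic energy, above the complex of the two partners.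

Is this transition state early or late? Early or late is judged here by the bond orders: on average the two forming bonds have come 28% of their way at the transition state (early under 40%, late over 60%), which makes it early; the place on the way, in per cent of the stretch, is a second measure. The path runs in one stage.

Past the transition state, the same two pairs of atoms are the ones to read: C9 with C2, and O1 with C5. On the computed path, at 98% of the stretch of the path in which the bonds change, the electronic energy at B3LYP-D3(BJ)/def2-SVP in the gas phase is 23.2 kcal/mol below the complex of the two partners, with C9-C2 at 1.64 Å (bond order 0.92), O1-C5 at 1.58 Å (0.84).

From the point at 98% of that stretch the energy has 16.8 kcal/mol yet to fall to the minimum at the product end of the path. The step has a reaction energy of -40.0 kcal/mol at B3LYP-D3(BJ)/def2-SVP in the gas phase, in electronic energy, between the minima at the two ends of the path. On the same geometries the more reliable ωB97M-V/def2-TZVP gives this step a reaction energy of -48.0 kcal/mol.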